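Let us start with what the drawing shows. The reactant `O[c:3]1[nH][cH:1][c:8]([CH3:4])[n:7]1` is a five-membered ring that holds two nitrogens. C3 lies between them and carries a hydroxyl group. One nitrogen bears a hydrogen and is bonded to C1. The other, N7, bears none and is bonded to C8. On C8 hangs the methyl group, with C4 as its carbon and H4 as one of its hydrogens. C1 and C8 are ring neighbours.

Now the product, `O[C+:3]1N[CH-:1][C:8](=[CH2:4])[NH:7]1`. H4 has left the methyl carbon and sits on the ring nitrogen: C4-H4 breaks and N7-H4 forms. C4-C8 rises to a double bond, an exocyclic methylene on the ring. The drawing also puts a formal positive charge on C3 and a formal negative charge on C1, where the reactant has none. C4 and N7 are both bonded to C8, and H4 passes from one to the other across that carbon.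

What does such a hydrogen shift cost, and where does the charge-separated product lie against the reactant? And how does the number depend on the level named with it? Before any energy we fix the convention: what follows is electronic energy at B3LYP-D3(BJ)/def2-SVP in the gas phase wherever nothing else is named, with each barrier counted from the minimum at the reactant end of the path. That is the level at which the saddle point and both minima were located; every other level is a single point on those structures.

For the climb, the calculation gives a barrier in electronic energy above the minimum at the reactant end of the path at B3LYP-D3(BJ)/def2-SVP in the gas phase that comes to 85.0 kcal/mol. At the product end we find a 57.2 kcal/mol reaction energy in electronic energy between the minima at the two ends of the path at B3LYP-D3(BJ)/def2-SVP in the gas phase.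

We take out the dispersion correction and keep the basis set, and we get a barrier in electronic energy above the minimum at the reactant end of the path at B3LYP/def2-SVP//B3LYP-D3(BJ)/def2-SVP in the gas phase that comes to 85.4 kcal/mol. On that term, at B3LYP-D3(BJ)/def2-SVP, in electronic energy, the D3(BJ) dispersion term moves the barrier, counted from the minimum at the reactant end of the path, by 0.5 kcal/mol, which counts as about the same. The product end comes with a 57.7 kcal/mol reaction energy in electronic energy between the minima at the two ends of the path at B3LYP/def2-SVP//B3LYP-D3(BJ)/def2-SVP in the gas phase.

Next come the two levels with the other basis set. One of them has a barrier in electronic energy above the minimum at the reactant end of the path at M06-2X/def2-TZVP//B3LYP-D3(BJ)/def2-SVP in the gas phase that comes to 87.5 kcal/mol. As for the shift, set against B3LYP-D3(BJ)/def2-SVP, M06-2X/def2-TZVP//B3LYP-D3(BJ)/def2-SVP raises the barrier, counted from the minimum at the reactant end of the path, by 2.5 kcal/mol, both in electronic energy in the gas phase. Beside it stands a 60.8 kcal/mol reaction energy in electronic energy between the minima at the two ends of the path at M06-2X/def2-TZVP//B3LYP-D3(BJ)/def2-SVP in the gas phase.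

The remaining level yields a barrier in electronic energy above the minimum at the reactant end of the path at ωB97M-V/def2-TZVP//B3LYP-D3(BJ)/def2-SVP in the gas phase that comes to 86.6 kcal/mol. For the two ends of the path it has a 61.9 kcal/mol reaction energy in electronic energy between the minima at the two ends of the path at ωB97M-V/def2-TZVP//B3LYP-D3(BJ)/def2-SVP in the gas phase. And for the shift here, set against B3LYP-D3(BJ)/def2-SVP, ωB97M-V/def2-TZVP//B3LYP-D3(BJ)/def2-SVP raises the barrier, counted from the minimum at the reactant end of the path, by 1.7 kcal/mol, both in electronic energy in the gas phase.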